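On the reacting atoms of `N[C:8](=[O:1])[O:2][C:6](O)([OH:3])[CH3:7]>>N[C:8]([OH:1])([O:2][C:6](O)=[O:3])[CH3:7]` the drawing shows an amino group and the double-bonded oxygen O1 on C8, and the methyl carbon C7, a free hydroxyl group and the hydroxyl group O3-H3 on C6, with O2 linking C6 and C8. A class here gathers steps in which the same bonds change; in this step a carbon-carbon bond forms, a hydrogen-oxygen bond forms, a carbon-carbon bond breaks, a hydrogen-oxygen bond breaks, a carbon-oxygen single bond becomes a double bond and a carbon-oxygen double bond becomes a single bond; its fellow members are steps that start from one molecule, from two public data sets, recomputed here. The class takes in which changing bonds share an atom and leaves out all else in a structure; in size the members go up to 10 non-hydrogen atoms. The reactant is a carbamate ester of a geminal triol, with C8 as the carbamate carbon and C6 as the triol carbon. The methyl carbon C7 changes partner: C6-C7 breaks and C7-C8 forms. The hydrogen H3 changes partner in the same step: O3-H3 breaks and O1-H3 forms. C6-O3 rises to a double bond, and C8-O1 drops to a single bond. At the saddle point six of the seven named atoms form a ring, and the other labelled atom lies outside it. New in the product `[CH3:7][C:8](N)([OH:1])[O:2][C:6](=[O:3])O` are the methyl group and the hydroxyl group O1-H3 on C8, which also keeps its amino group and O2, and the carbonyl group C6-O3, which leaves C6 with its remaining hydroxyl group and O2. Gas phase, electronic energies, barriers from the minimum at the reactant end of the path; the geometries come from B3LYP-D3(BJ)/def2-SVP. 82.1 kcal/mol at M06-2X/def2-TZVP, 80.8 kcal/mol at ωB97M-V/def2-TZVP: this step's barrier moves by -1.3 kcal/mol between the two. Eight of ten of the 178 steps of its class computed alike show a move between -0.5 kcal/mol and +2.2 kcal/mol, with a median of +0.4 kcal/mol: this step lies under the lower end of that span. The class's median move is small, +0.4 kcal/mol, so it is the allowance that counts; for a next step of this class computed alike, add the class's median to its barrier at M06-2X/def2-TZVP and allow 1.8 kcal/mol either way for the barrier at ωB97M-V/def2-TZVP: of the steps counted, eight of ten or more bear that out. Left as it stands, this step's 82.1 kcal/mol at M06-2X/def2-TZVP lies 1.3 kcal/mol from its barrier at ωB97M-V/def2-TZVP; with the median added the sum reads 82.5 kcal/mol and misses by 1.7 kcal/mol: within the allowance; for this one step adding the median widens the miss; the allowance is the longer of the span's two sides from the median, so a step beyond the end nearer the median can still lie within the allowance. This step belongs to the 178 steps counted.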